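I begin with the bonds to make and break in `CC(=O)[N-:9][N+:4](C)=[CH2:8].Fc1ccc([C:3]#[CH:1])cc1>>CC(=O)[N:9]1[N:4](C)[CH2:8][CH:1]=[C:3]1c1ccc(F)cc1`. C8-C1 forms. N9-C3 forms. C8-N4 drops to a single bond. C1-C3 goes from triple to double as drawn. Now I check which atom carries what. C8 is the methylene end, bonded to N4. N4 carries the methyl group and the formal positive charge. N9 carries the acetyl group and the formal negative charge. On the alkyne, C1 is the end carbon with its hydrogen, and C3 holds the fluorophenyl ring. The product shows neither formal charge. Its new ring has five atoms: N9, N4, C8, C1 and C3.

As drawn, from left to right, this step is a 1,3-dipolar cycloaddition of an azomethine imine to an alkyne.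

Now I turn to energies. The saddle point and the minima on both sides were optimised at B3LYP-D3(BJ)/def2-SVP. Every other level I use is a single point on those structures. I have three questions. How high is the saddle point? What is the energy of the whole step? How far do these numbers differ from level to level? I take them one level at a time.

Unless something else is named, barriers are counted from the separated molecules and given in electronic energy, in the gas phase, at B3LYP-D3(BJ)/def2-SVP. The calculation arrives at a barrier of 5.9 kcal/mol in electronic energy above the separated molecules at B3LYP-D3(BJ)/def2-SVP in the gas phase. For the whole step I have a -62.6 kcal/mol reaction energy in electronic energy between the separate, relaxed molecules of the two sides at B3LYP-D3(BJ)/def2-SVP in the gas phase.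

Next I take PBE0-D3(BJ)/def2-TZVP. What barrier do I get there? The computed value is a barrier of 8.1 kcal/mol in electronic energy above the separated molecules at PBE0-D3(BJ)/def2-TZVP//B3LYP-D3(BJ)/def2-SVP in the gas phase. And the whole step? Here I find a -64.5 kcal/mol reaction energy in electronic energy between the separate, relaxed molecules of the two sides at PBE0-D3(BJ)/def2-TZVP//B3LYP-D3(BJ)/def2-SVP in the gas phase. I note the shift in the barrier. Set against B3LYP-D3(BJ)/def2-SVP, PBE0-D3(BJ)/def2-TZVP//B3LYP-D3(BJ)/def2-SVP raises the barrier, counted from the separated molecules, by 2.2 kcal/mol; both barriers are in electronic energy in the gas phase.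

Then I move to ωB97X-D/def2-SVP. What does the saddle point cost now? This single point yields a barrier of 9.3 kcal/mol in electronic energy above the separated molecules at ωB97X-D/def2-SVP//B3LYP-D3(BJ)/def2-SVP in the gas phase. The step as a whole comes to a -69.4 kcal/mol reaction energy in electronic energy between the separate, relaxed molecules of the two sides at ωB97X-D/def2-SVP//B3LYP-D3(BJ)/def2-SVP in the gas phase. Again I write down the shift. Set against B3LYP-D3(BJ)/def2-SVP, ωB97X-D/def2-SVP//B3LYP-D3(BJ)/def2-SVP raises the barrier, counted from the separated molecules, by 3.4 kcal/mol; both barriers are in electronic energy in the gas phase.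

One level remains: ωB97X-D/6-311+G(d,p). Same questions, same order. The saddle point stands at a barrier of 10.9 kcal/mol in electronic energy above the separated molecules at ωB97X-D/6-311+G(d,p)//B3LYP-D3(BJ)/def2-SVP in the gas phase. For the two ends of the step, I get a -62.3 kcal/mol reaction energy in electronic energy between the separate, relaxed molecules of the two sides at ωB97X-D/6-311+G(d,p)//B3LYP-D3(BJ)/def2-SVP in the gas phase. The final shift completes my list. Set against B3LYP-D3(BJ)/def2-SVP, ωB97X-D/6-311+G(d,p)//B3LYP-D3(BJ)/def2-SVP raises the barrier, counted from the separated molecules, by 5.0 kcal/mol; both barriers are in electronic energy in the gas phase.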